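The dipole `C=C/[CH:7]=[N+:8](\C)[CH2-:2]` carries a vinyl group on C7 and a methyl group on N8, and C2 is a methylene end. Its partner `CO[CH:6]=[CH2:5]` has a methoxy group on C6, and C5 is a methylene end as well. In the second dipole, `C/[N+:8]([CH2-:2])=[CH:7]\C`, a methyl group stands on C7 and the rest is unchanged. The vinyl member is drawn as `C=C/[CH:7]=[N+:8](\C)[CH2-:2].CO[CH:6]=[CH2:5]>>C=C[C@@H:7]1[N:8](C)[CH2:2][CH2:5][C@H:6]1OC`. Two bonds form, C7-C6 and C2-C5. C7-N8 drops to a single bond, and C6-C5 drops to a single bond. The product ring holds five atoms: N8, C2, C5, C6 and C7. The varied group sits on C7, an atom that gains a bond.

The forecaster reasoned that a vinyl group would extend the conjugation of the dipole. That delocalization should stabilize the dipole before reaction, and a good part of it would have to be given up during bonding of C7 to C6. The forecaster thought that C7 would be the weakly interacting end of the dipole. It reasoned that the lost conjugation would therefore go uncompensated at the transition state. The forecaster expected the methyl member to have the lower barrier, and it guessed a size for the gap.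

What follows is electronic energy at ωB97M-V/def2-TZVP on geometries from B3LYP-D3(BJ)/def2-SVP in the gas phase, with each barrier counted from the separated molecules, wherever nothing else is named. On the direction of the effect, the blind forecast that the methyl member would have the lower barrier holds: the barrier in electronic energy above the separated molecules at ωB97M-V/def2-TZVP//B3LYP-D3(BJ)/def2-SVP in the gas phase for the vinyl member, 5.0 kcal/mol, is higher than that for the methyl member, 1.7 kcal/mol. The blind forecast of 2.0 kcal/mol for the gap by which the methyl member would lie below the other, both barriers taken in electronic energy above the separated molecules at ωB97M-V/def2-TZVP//B3LYP-D3(BJ)/def2-SVP in the gas phase, came out 1.3 kcal/mol too small, which counts as a hit. For the swap of vinyl to methyl on C7, the calculation finds that the barrier in electronic energy above the separated molecules at ωB97M-V/def2-TZVP//B3LYP-D3(BJ)/def2-SVP in the gas phase of the methyl member lies 3.3 kcal/mol below that of the vinyl member.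

The bond orders are of Wiberg's kind, in the IAO basis, at B3LYP-D3(BJ)/def2-SVP. The transition state is early in both members. The bond at the changed carbon is C7-C6, and for it the share of its change in bond order that C7-C6 has made at the transition state of the vinyl member, 25%, and that at the transition state of the methyl member, 24%, are about the same. The other forming bond, C2-C5, lies at the opposite end of the dipole, and here the share of its change in bond order that C2-C5 has made at the transition state of the methyl member, 24%, is smaller than that at the transition state of the vinyl member, 35%. Within the methyl member, C2-C5 and C7-C6 are about equally far along at the transition state of the methyl member. Over the pair of forming bonds, the mean share of their change in bond order that the two forming bonds have made at the transition state of the vinyl member, 30%, is larger than that at the transition state of the methyl member, 24%. A figure for how evenly the two bonds change is the synchronicity, and the synchronicity at the transition state of the vinyl member, 0.84, is smaller than that at the transition state of the methyl member, 1.00. The step ends at the rings `C=C[C@H]1[C@H](OC)CCN1C` and `CO[C@H]1CCN(C)[C@@H]1C`, and in the calculation the reaction energy in electronic energy between the separate, relaxed molecules of the two sides at ωB97M-V/def2-TZVP//B3LYP-D3(BJ)/def2-SVP in the gas phase for the methyl member, -74.9 kcal/mol, is lower than that for the vinyl member, -65.9 kcal/mol.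

Does the share of change made by C2-C5 go along with the barrier in this pair? In this pair the lower barrier in electronic energy above the separated molecules at ωB97M-V/def2-TZVP//B3LYP-D3(BJ)/def2-SVP in the gas phase goes with the smaller share of its change in bond order that C2-C5 has made at the transition state.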